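Which bonds have to be made and broken in the step `[CH3:1][CH3:5].C=[C:8]=[CH2:6]>>[CH2:1]=[CH2:5].C=[CH:8][CH3:6]`, and what does each reacting atom bear? H5-C8 and H1-C6 have to be made, and C5-H5 and C1-H1 have to be broken. By its class are meant the steps of two public data sets, computed anew, that share its pattern of bonds formed, broken and changed in order between the same elements. On the left stand ethane and allene. Ethane is two carbons, C1 and C5, joined by a single bond. Each of them bears three hydrogens, and one hydrogen on each carbon reacts: H1 on C1 and H5 on C5. The other four hydrogens of ethane stay where they are, and nothing but hydrogen sits on either carbon. Allene is a chain of three carbons joined by two double bonds. Its middle carbon, C8, bears no hydrogen and is bonded to two methylene ends. One of these ends is C6, which bears two hydrogens; the other end carries no label and keeps its double bond to C8 on both sides of the equation. Neither molecule has a heteroatom, a charge or a substituent. Both reacting hydrogens pass from ethane to allene: H5 goes from C5 to the middle carbon C8, and H1 goes from C1 to the end carbon C6. C5-C1 rises to a double bond. C6-C8 drops to a single bond. At the saddle point the reacting atoms form a ring of six atoms, with C1, C5, H5, C8, C6 and H1 in that order around it. The products are ethene, with two hydrogens left on each of C1 and C5, and propene, in which C8 now bears the former H5 and C6 is a methyl end bearing the former H1.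

Geometries from B3LYP-D3(BJ)/def2-SVP; on them electronic energies in the gas phase, barriers from the separated molecules. 51.0 kcal/mol at M06-2X/def2-TZVP, 51.6 kcal/mol at ωB97M-V/def2-TZVP: this step's barrier moves by +0.6 kcal/mol between the two. The 71 steps of its class computed alike show +0.4 kcal/mol in the median for that change, eight of ten between -0.2 kcal/mol and +1.1 kcal/mol: this step lies inside that span. A small median move, +0.4 kcal/mol: what counts on a next step of this class computed alike is the allowance, 0.7 kcal/mol around the barrier at M06-2X/def2-TZVP with the median added: it held in eight of ten or more of these steps. On this step itself 51.0 kcal/mol with the median added gives 51.4 kcal/mol, 0.2 kcal/mol from the 51.6 kcal/mol at ωB97M-V/def2-TZVP: within that allowance; without the median added the miss is 0.6 kcal/mol; this step is one of the 71 steps counted.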